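The reactant `C/[N:1]=[C:4](\C)[CH2:3][C:6](C)=O` carries two functional groups on one methylene carbon. C3 is bonded on one side to the imine carbon C4 and on the other to the carbonyl carbon C6 of an acetyl group. C4 bears a methyl group and is doubly bonded to N1, which in turn bears a methyl group. In the product `[CH2:3]=[C:4](C)[N:1](C)[C:6](C)=O` the acetyl group sits on nitrogen, and C3 is a terminal methylene carbon. Comparing the two drawings, C6-N1 forms and C3-C6 breaks. Within the three-atom unit between them, C3-C4 rises to a double bond and C4-N1 drops to a single bond. The reacting atoms N1, C4, C3 and C6 close a ring of four atoms at the transition state.

What would one expect from the structures alone? The forecaster reasoned that the lone pair on nitrogen reaches for the acyl carbon while the carbon-carbon bond stretches. It argued that an acyl carbon should be a good migrating centre for a nucleophilic nitrogen, and that this should ease the shift. It also reasoned that the small ring and the pivoting of the acetyl group out of conjugation should keep the cost up, though the second premise is mistaken: in the reactant the acetyl group sits on the saturated carbon C3 and is not conjugated. The forecaster pictured a stretched carbon-carbon bond, and it thought that the new carbon-nitrogen contact would be the less developed of the two. By change in bond order, the breaking bond was expected to be the further along.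

The geometry of the saddle point comes next, and the calculation gives C6-N1 at 1.60 Å and C3-C6 at 2.07 Å at the transition state. On the forming bond: the forecast of 1.96 Å for C6-N1 came out 0.36 Å too long. On the breaking bond: the forecast of 2.02 Å for C3-C6 came out 0.05 Å too short, which counts as a hit.

Lengths of unlike bonds are hard to set side by side, and bond orders offer a common scale; here the charges are IAO charges and the bond orders are of Wiberg's kind, in the IAO basis, at B3LYP-D3(BJ)/def2-SVP on the data set's geometries. The calculation gives a bond order of 0.73 for C6-N1 at the transition state and a bond order of 0.45 for C3-C6. On how far each has come: C6-N1 stands at 62% of its change in bond order, and C3-C6 stands at 55% of its change in bond order. On the two changing bonds: the blind forecast that C3-C6 would be further along than C6-N1 at the transition state has the numbers leaning against it: they put C6-N1 ahead, though not by enough on every measure for a firm call. The three-atom unit between them shows a bond order of 1.20 for C3-C4 at the transition state and a bond order of 1.56 for C4-N1. How is the charge spread over the ring? The calculation places 0.41 e on C6, -0.48 e on C3 and -0.12 e on N1. On the place of the transition state between the two sides: the saddle point is central.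

Only now does the question of height arise. For what follows, the level is B3LYP-D3/TZVP in the gas phase and the energies are given in electronic energy, unless something else is named; a barrier is counted from the reactant as the data set optimised it on its own. The saddle point and the energies, at B3LYP-D3/TZVP, come from the RGD1 data set, which assigned the saddle point to this reaction with a trained classifier and reports no path followed from it at a DFT level; ours, on the data set's geometries, are the bond orders and charges, at B3LYP-D3(BJ)/def2-SVP. For the acetyl shift the calculation gives a 46.7 kcal/mol barrier in electronic energy at B3LYP-D3/TZVP in the gas phase (above the reactant as the data set optimised it on its own). On that height: the blind forecast of 33.0 kcal/mol for the barrier in electronic energy at B3LYP-D3/TZVP in the gas phase (above the reactant as the data set optimised it on its own) came out 13.7 kcal/mol too low. How do the two sides compare? The calculation gives a -3.6 kcal/mol reaction energy in electronic energy at B3LYP-D3/TZVP in the gas phase (between the molecules of the two sides, each as the data set optimised it on its own). For the way back, from the nitrogen-bound acetyl group to the carbon-bound one, the calculation gives a reverse barrier of 50.3 kcal/mol in electronic energy at B3LYP-D3/TZVP in the gas phase (above the product as the data set optimised it on its own).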